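`CC(C)[C:6]#[N+:4][O-:5].C/[CH:9]=[CH:8]/Br>>CC(C)[C:6]1=[N:4][O:5][C@H:8](Br)[C@H:9]1C`

`CC(C)[C:6]#[N+:4][O-:5].C/[CH:9]=[CH:8]/C>>CC(C)[C:6]1=[N:4][O:5][C@H:8](C)[C@H:9]1C`

Taken from left to right as drawn, the one reaction is a 1,3-dipolar cycloaddition of a nitrile oxide to an alkene and so is the other.

The single change between the two structures is the group on C8: a bromine atom in the bromo member, a methyl group in the methyl member. On the left-hand side of each member stand two separate molecules. One is the nitrile oxide, the same in both members, with an isopropyl group on C6, a triple bond C6-N4, a formal positive charge on N4 and a formal negative charge on O5. The other is an alkene with a double bond C9-C8 and a methyl group on C9, and C8 carries the changed group. On the right-hand side of each member stands one molecule, with a five-membered ring of C6, N4, O5, C8 and C9 and no formal charges. This ring holds two bonds absent from the left-hand side: the new bond C6-C9 and the new bond O5-C8. No pair of atoms bonded on the left-hand side is parted on the right-hand side. C6-N4 drops to a double bond, and C9-C8 drops to a single bond. The changed group sits directly on C8, an atom whose bonds change. On the left-hand side C8 is a carbon of the double bond; on the right-hand side it is the ring carbon bonded to O5 and C9.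

One definition serves both members: right-hand side less left-hand side, taken between the separate, relaxed molecules of the two sides; the four numbers rest on the structures optimised in the gas phase; the reaction energies compared are electronic ones, from the single level B3LYP-D3(BJ)/def2-SVP; lower means further towards the negative; at 1.0 kcal/mol or less apart, two reaction energies are too close to call.

In the gas phase the bromo member shows a reaction energy of -45.6 kcal/mol, the methyl member one of -43.2 kcal/mol: a difference of 2.4 kcal/mol, and the bromo member lies lower.

The reaction energies in a conductor-like polarizable continuum model of toluene are -45.8 kcal/mol (the bromo member) and -43.3 kcal/mol (the methyl member): the bromo member is lower in reaction energy by 2.5 kcal/mol.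

The methyl member's reaction energy less the bromo member's equals the energy of an exchange on paper, in which the methyl member's reaction runs forwards and the bromo member's backwards.

Putting the conductor-like model of toluene in place of the gas phase shifts the bromo member's reaction energy by -0.2 kcal/mol and the methyl member's by -0.1 kcal/mol; with its sign, the difference is +2.4 kcal/mol before and +2.5 kcal/mol after the change, 0.1 kcal/mol apart.

From 961 reactions of this class 865 pairs were formed and counted: one reaction energy shifts by 0.4 kcal/mol and a pair's difference by 0.3 kcal/mol (median sizes); in eight pairs out of ten the difference changes by 0.7 kcal/mol at most; 624 pairs can be ranked in the gas phase, and in the conductor-like model of toluene the ranking is unchanged in 589, reversed in none and lost, as too close, in 35; that count includes this pair.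

On a further pair from this class, the difference in the gas phase serves as the estimate in the conductor-like model of toluene, to within 0.7 kcal/mol eight times out of ten; the lower member stays the lower in 589 of 624 pairs that can be ranked; the 0.3 kcal/mol of a difference compares with 0.4 kcal/mol for a reaction energy on its own: larger, though not double; the 0.7 kcal/mol reflects how the differences scatter, not how accurate the continuum model is.

This pair: a change of 0.1 kcal/mol in the difference, within the 0.7 kcal/mol that covers eight pairs in ten; and the bromo member keeps the lower reaction energy from the gas phase to the conductor-like model of toluene.

How often such an estimate holds was counted on some computed cases of the class; for further cases it may hold less often.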